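`C=C/[CH:3]=[N+:7](/C)[CH2-:1].C[C:4](CC#N)=[CH2:8]`

Start with the bonds, and trust nothing that the drawing does not show. C3-C8 has to be made, and so does C1-C4, and the reaction as drawn is `C=C/[CH:3]=[N+:7](/C)[CH2-:1].C[C:4](CC#N)=[CH2:8]>>C=C[C@@H:3]1[N:7](C)[CH2:1][C@@:4](C)(CC#N)[CH2:8]1`. C3-N7 drops to a single bond. C8-C4 drops to a single bond as well.

Now read the left partner atom by atom. C3 carries a vinyl group and a hydrogen, and it is double-bonded to N7. N7 bears a methyl group and the formal positive charge. C1 is a methylene end, bonded to N7, and it bears the formal negative charge. Plus and minus sit on neighbouring atoms, and the partner is neutral overall.

The right partner carries no formal charge. C4 bears a methyl group and a cyanomethyl group, and it is double-bonded to C8, the methylene end of the alkene. The cyano group has no labels, and none of its bonds is drawn as changing.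

Check the drawn product against all this. C3 meets C8, and C1 meets C4. N7 ends with three single bonds: to C3, to C1 and to its methyl group. C4 is now a quaternary carbon. The vinyl group on C3 is drawn alike on both sides. The new ring holds five atoms: C3, N7, C1, C4 and C8.

As drawn, from left to right, this step is a 1,3-dipolar cycloaddition of an azomethine ylide to an alkene.

Numbers now, and their terms come with them: unless something else is named, an energy here is an electronic energy at B3LYP-D3(BJ)/def2-SVP in the gas phase and a barrier is counted from the complex of the two partners. Bond orders get the same scrutiny: by bond order is meant the Wiberg bond order in the IAO basis, by charge the IAO charge. The path has a single stage.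

Take C3 and C8, then C1 and C4: how far apart do these pairs stand on the path, and at what energy? 3% into the stretch of the path in which the bonds change, the electronic energy at B3LYP-D3(BJ)/def2-SVP in the gas phase stands at 2.5 kcal/mol above the complex of the two partners; C3-C8 is 2.81 Å long (bond order 0.07), C1-C4 is 2.80 Å long (0.07).

A sceptic next asks for the saddle point itself: where does the transition state lie? The transition state comes at 39% of the stretch of the path in which the bonds change.

How high does the barrier stand? The profile carries a 6.6 kcal/mol barrier in electronic energy above the complex of the two partners at B3LYP-D3(BJ)/def2-SVP in the gas phase, and right beside it stands a 7.3 kcal/mol barrier in electronic energy above the complex of the two partners at ωB97M-V/def2-TZVP//B3LYP-D3(BJ)/def2-SVP in the gas phase.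

What is the position of that transition state, judged by the bond orders of C3-C8 and C1-C4? At the transition state the two forming bonds stand, on average, at 28% of their change in bond order; under 40% counts as early and over 60% as late, so it is early; the per cent of the stretch measures something else, the place on the way.

Which lengths and bond orders do C3-C8 and C1-C4 show at the top? 39% into the stretch of the path in which the bonds change, the electronic energy at B3LYP-D3(BJ)/def2-SVP in the gas phase stands at 6.6 kcal/mol above the complex of the two partners; C3-C8 is 2.45 Å long (bond order 0.27), C1-C4 is 2.34 Å long (0.30).

From the point at 39% of that stretch the energy has 52.1 kcal/mol yet to fall to the minimum at the product end of the path. The step has a reaction energy of -45.5 kcal/mol in electronic energy between the minima at the two ends of the path at B3LYP-D3(BJ)/def2-SVP in the gas phase. On the same geometries the more reliable ωB97M-V/def2-TZVP gives this step a reaction energy of -56.0 kcal/mol.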